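Seeing the structures, the forecaster thought of a bridge that should span two opposite charges in one molecule. The reaction as drawn is `c1c(C2=NO[C@H]3[C@@H]2[C@H](C[C@H]3C(=O)O)[C@:10](OCC(F)(F)F)([NH2+:4]CCC)[O-:2])ccc(OC)c1.c1ccc[nH:11][c:8]1=[O:1]>>C([C@H]1[C@H]2ON=C(c3ccc(OC)cc3)[C@H]2[C@H](C1)[C@:10](OCC(F)(F)F)([NH:4]CCC)[OH:2])(O)=O.c1cc[c:8]([n:11]c1)[OH:1]`. What happens here is a proton relay by way of 2-pyridone that turns a zwitterionic tetrahedral adduct into the neutral one. In the substrate, C10 carries O2 with its formal negative charge, the trifluoroethoxy oxygen, a ring carbon and N4, which bears the propyl group, H4 and a formal positive charge. That ring carbon belongs to a five-membered carbon ring with a carboxylic acid group. This ring is fused to a second five-membered ring that holds adjacent oxygen and nitrogen atoms and bears a methoxyphenyl group. In the pyridone, a six-membered ring, N11 bears H11 and C8 carries O1. Across the arrow, O2-H11 and H4-O1 form, while N4-H4 and N11-H11 break.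

The forecaster reasoned that in the gas phase nothing but the pyridone would stabilise the separated charges. It argued that neutralising them should release a lot of energy. The forecaster concluded that the barrier should be low, because the proton motions would be short between preorganised partners and the driving force would be large. The alkoxide oxygen O2 was thought to be the strongest base present, and the forecaster judged the pyridone N-H bond fairly acidic. The forecaster expected H11 to sit largely on O2 in the transition state. O2-H11 should then be fairly short, and it should exceed a finished hydroxyl bond only slightly. The ring left behind should look pyridonate-like, and the forecaster reasoned that O1 would then be basic enough to pull H4 from N4. The highest point was thought to come with H4 in motion, so N4-H4 should be clearly stretched beyond its normal length.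

The source of energies and structures is a neural network potential, OrbMol v2. The zero is the minimum on the reactant side, with gas-phase free energy (low modes treated after Grimme, 1 atm and 298 K); at the reactant end the molecules lie together as one complex. The two bonds to hydrogen that break appear with N4-H4 at 1.05 Å at the reactant end of the path and N11-H11 measuring 1.04 Å at the reactant end. The saddle point has N4-H4 at 1.20 Å at the transition state. The guess of 1.20 Å for N4-H4 was right to the printed digit. On the oxygen side of H11, the optimised structure has an O2-H11 length of 1.19 Å in the transition structure. The guess of 1.10 Å for O2-H11 proved 0.09 Å too short. Among the two bonds that form, H4-O1 at the saddle, 1.31 Å, is longer than O2-H11, 1.19 Å. Among the two that break, N11-H11 at the transition state, 1.29 Å, is longer than N4-H4, 1.20 Å. The finished bonds have O2-H11 measuring 1.00 Å at the product end of the path and H4-O1 measuring 0.99 Å in the path's last minimum.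

Bond orders are Wiberg's, by GFN2-xTB. The forming bonds appear as O2-H11 with a bond order of 0.45 at the saddle point and H4-O1 with a bond order of 0.34. The breaking bonds appear as N4-H4 with a bond order of 0.54 and N11-H11 with a bond order of 0.42. Of the carbon-oxygen bonds, the computation finds C10-O2 with a bond order of 1.13 and O1-C8 with a bond order of 1.33.

How do the energies come out? The balance of the step is a -2.2 kcal/mol reaction energy, from one end of the path to the other, with the products still together as one complex. At this level and from this zero, the step releases less energy than the forecaster expected. The saddle point comes with a barrier of 2.7 kcal/mol. The blind forecast of 3.0 kcal/mol for the barrier was 0.3 kcal/mol too high. The start is one located arrangement of the partners, in one conformer, which need not be the lowest. The potential stands in for ωB97M-V in def2-TZVPD. A correction fitted to DFT on like steps lowered the energy of the saddle point by three tenths of a kcal/mol.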